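Which bonds must be made and broken in the step `C[c:9]1[cH:4]o[c:6](N)[cH:8]1>>C[C:9]1=[CH:8][C:6]2(N)O[CH:4]21`, and where does its barrier stand among those of its class? A carbon-carbon bond forms, an aromatic carbon-carbon bond becomes a double bond, two aromatic carbon-carbon bonds become single bonds and two aromatic carbon-oxygen bonds become single bonds: this pattern the step shares with the other members of its class, steps that start from one molecule, all from a public data set, all recomputed at one level. Of a structure only the changing bonds, and which of them have an atom in common, decide on membership; 10 non-hydrogen atoms is the largest member's size.

One bond has to be made, C6-C4, and none has to be broken. C6-C4 joins the two ring carbons that flank the oxygen of the reactant. C6-C8 drops to a single bond, C9-C4 drops to a single bond, and C9-C8 rises to a double bond. The reactant is a furan, a five-membered ring of one oxygen and four carbons, in which the oxygen is bonded to C4 and C6, C6 to C8, C8 to C9 and C9 to C4. An amino group sits on C6, a methyl group sits on C9, and C4 and C8 carry one hydrogen each. The product has two new rings, which share the new bond C6-C4: a three-membered epoxide ring holding the oxygen, and a four-membered carbon ring. C6 now bears the amino group, the oxygen, C4 and C8; C4 bears its hydrogen, the oxygen, C6 and C9; C9 bears the methyl group, C4 and C8; C8 bears its hydrogen, C6 and C9.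

The two barriers are taken from the minimum at the reactant end of the path; one level serves throughout, B3LYP-D3(BJ)/def2-SVP in the gas phase, for geometries and harmonic frequencies too; in this class one molecule passes through the saddle point. The zero-point energy is the vibrational energy left at absolute zero; the saddle point's share less the starting point's is added to the electronic barrier. With zero-point energy the barrier of this step reads 85.3 kcal/mol, in electronic energy 88.5 kcal/mol: they differ by the correction, -3.2 kcal/mol. The class is counted over 57 steps: their median correction is -2.8 kcal/mol, and four in five of them fall between -3.2 kcal/mol and -2.1 kcal/mol; the step told here lies at the lower end of that range. On a further step of the class take 2.8 kcal/mol off the electronic barrier and keep a margin of 0.7 kcal/mol: that held in at least four of five counted steps. Checked on this step itself: 85.7 kcal/mol from the rule, 85.3 kcal/mol from the calculation, a distance of 0.4 kcal/mol, inside the margin.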